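Start with what is drawn. The reactant `N[CH:2]([CH:4]=[O:3])[CH:7](N)[NH2:1]` is a short chain with an aldehyde at one end: C4 carries the carbonyl oxygen O3 and is bonded to C2. C2 bears an amino group of its own and is joined to C7. C7 bears two amino groups, and one of these is N1 with the hydrogen H1. The products are `[H]/[N:1]=[CH:7]\N` and `N/[CH:2]=[CH:4]\[OH:3]`, so the molecule splits into two fragments. C7-C2 breaks and N1-H1 breaks, while O3-H1 forms. On the drawn structures C7-N1 rises to a double bond, C2-C4 rises to a double bond, and C4-O3 drops to a single bond. The atoms H1, N1, C7, C2, C4 and O3 make up a ring of six at the transition state.

What would one expect from these structures alone? The forecaster reasoned that the six atoms could close into a ring, and it expected all the bond changes to happen in one passage. The forecaster thought that a light hydrogen would move ahead of the heavy atoms, so it expected H1 to be shared between N1 and O3 while the carbon-carbon bond would be only partly stretched. The forecaster judged that a single molecule falling into two fragments should have a transition state of midway character. For the height, the forecaster assumed a usual barrier for this type of fragmentation and expected the amino groups on C7 and C2 to assist the scission, so that the barrier should be discounted somewhat.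

Now the path itself, from the reactant end onward. Two conventions are needed: by bond order is meant the Wiberg bond order in the IAO basis, by charge the IAO charge, and the level is B3LYP-D3(BJ)/def2-SVP in the gas phase and the energies are given in electronic energy, unless something else is named; a barrier is counted from the minimum at the reactant end of the path.

The place to look near the beginning is the carbon-carbon bond against the two bonds to H1. The calculation finds that 25% into the stretch of the path in which the bonds change, the electronic energy at B3LYP-D3(BJ)/def2-SVP in the gas phase stands at 14.1 kcal/mol above the minimum at the reactant end of the path; O3-H1 is 2.06 Å long (bond order 0.03), N1-H1 is 1.02 Å long (0.88), C7-C2 is 2.03 Å long (0.54).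

On the sequence: the blind forecast that N1-H1 would change before C7-C2 along the path does not hold: along the path C7-C2 changes before N1-H1. The same question can be asked of the new bond to oxygen, and here along the path C7-C2 changes before O3-H1. To put positions on this, C7-C2 is half changed at 35% of the stretch of the path in which the bonds change, whereas N1-H1 is half changed at 81% of that stretch.

Where does the top of the hill lie? According to the calculation, the transition state lies at 63% of that stretch. The comparison of the scission and the hydrogen at that point is that C7-C2 is further along than N1-H1 at the transition state. On the character of the saddle point: the blind forecast that the transition state would be central does not hold: judged by how far the bond changes have come, the transition state is early.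

How high is it? The calculation gives an 18.2 kcal/mol barrier in electronic energy above the minimum at the reactant end of the path at B3LYP-D3(BJ)/def2-SVP in the gas phase. A single-point energy on the same geometry gives a 28.8 kcal/mol barrier in electronic energy above the minimum at the reactant end of the path at ωB97M-V/def2-TZVP//B3LYP-D3(BJ)/def2-SVP in the gas phase. On the height: the blind forecast of 34.0 kcal/mol for the barrier in electronic energy above the minimum at the reactant end of the path at B3LYP-D3(BJ)/def2-SVP in the gas phase came out 15.8 kcal/mol too high.

Beyond the top, what remains to watch is H1 and where it stands between N1 and O3. Close to the product end, 98% into the stretch of the path in which the bonds change, the electronic energy at B3LYP-D3(BJ)/def2-SVP in the gas phase stands at 7.3 kcal/mol above the minimum at the reactant end of the path; O3-H1 is 1.04 Å long (bond order 0.66), N1-H1 is 1.55 Å long (0.22), C7-C2 is 2.82 Å long (0.03).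

That leaves the number of passages. On the shape of the path: the blind forecast that the path would run in one stage holds: the path has a single stage.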